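`Cl[Si:7]Cl.COc1ccc([SiH3:8])cc1`

Two bonds have to be made and one has to be broken: Si7-Si8 and Si7-H8 form, and Si8-H8 breaks, in the reaction `Cl[Si:7]Cl.COc1ccc([SiH3:8])cc1>>COc1ccc([SiH2:8][SiH:7](Cl)Cl)cc1`. One partner, `Cl[Si:7]Cl`, holds a single silicon atom, Si7, which carries two chlorine atoms and no hydrogen; as drawn, Si7 has two bonds. The other partner, `COc1ccc([SiH3:8])cc1`, is a benzene ring with a methoxy group on one carbon and, para to it, the silicon atom Si8, which bears three hydrogen atoms, H8 among them. In the product, `COc1ccc([SiH2:8][SiH:7](Cl)Cl)cc1`, the two silicon atoms are joined, Si7 carries both chlorine atoms and the former H8, and Si8 carries the ring and two hydrogen atoms. Si7 thus goes from two bonds to four, while Si8 has four bonds on both sides of the arrow and exchanges H8 for Si7. Both new bonds end at Si7, and Si8-H8 is the one changing bond already present in the reactants. The chlorine atoms, the ring and the methoxy group stay attached as drawn.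

The step drawn here, read from left to right, is an insertion of a silylene into the Si-H bond of a hydrosilane.

For the path that follows, the level is B3LYP-D3(BJ)/def2-SVP in the gas phase, the energies are given in electronic energy and a barrier is counted from the complex of the two partners, unless something else is named. The changing bonds are described by their lengths and bond orders, and by bond order is meant the Wiberg bond order in the IAO basis. The path runs in one stage.

Where does the transition state lie? The transition state lies at 47% of the stretch of the path in which the bonds change. The three atoms to look at are Si7, Si8 and H8: the point at 47% of the stretch of the path in which the bonds change has an electronic energy at B3LYP-D3(BJ)/def2-SVP in the gas phase of 22.9 kcal/mol above the complex of the two partners, with 2.44 Å for Si7-Si8 (bond order 0.59), 1.70 Å for Si7-H8 (0.59), 1.74 Å for Si8-H8 (0.33).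

How high is the barrier? The calculation gives a barrier of 22.9 kcal/mol at B3LYP-D3(BJ)/def2-SVP in the gas phase, in electronic energy, above the complex of the two partners. Beside it stands a barrier of 19.6 kcal/mol at ωB97M-V/def2-TZVP//B3LYP-D3(BJ)/def2-SVP in the gas phase, in electronic energy, above the complex of the two partners.

Is the transition state early, central or late? Early or late is judged here by the bond orders: on average the three forming and breaking bonds have come 56% of their way at the transition state (early under 40%, late over 60%), which makes it central; the place on the way, in per cent of the stretch, is a second measure.

What lengths and bond orders do Si7-Si8, Si7-H8 and Si8-H8 have past the transition state? For H8 and its two silicon neighbours, the point at 73% of the stretch of the path in which the bonds change has an electronic energy at B3LYP-D3(BJ)/def2-SVP in the gas phase of 16.7 kcal/mol above the complex of the two partners, with 2.36 Å for Si7-Si8 (bond order 0.82), 1.56 Å for Si7-H8 (0.79), 2.08 Å for Si8-H8 (0.10). The point at 73% of that stretch is not the path's end: its energy stands 43.7 kcal/mol above the minimum at the product end of the path. The step has a -27.0 kcal/mol reaction energy at B3LYP-D3(BJ)/def2-SVP in the gas phase, in electronic energy, between the minima at the two ends of the path.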